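`C=[C:5]([C:8](C)=O)/[C:1](O)=[N:4]/C>>C=[C:5]=[C:1](O)[N:4](C)[C:8](C)=O`

Two bonds change hands as drawn: C8-N4 forms and C8-C5 breaks. The starting molecule carries an acetyl group on the inner carbon of a terminal alkene, next to a carbon that bears a hydroxyl group and a double bond to a methylated nitrogen. In the product the acetyl group sits on that nitrogen as an amide, and the carbon chain is an allene. The reacting atoms close a ring of four atoms at the transition state.

Reactant end of the path, transition state, product end: in that order, the labelled atoms' IAO charges, at B3LYP-D3(BJ)/def2-SVP, in e: C8 0.38, 0.41, 0.43; C5 -0.08, -0.23, -0.11; C1 0.32, 0.37, 0.25; N4 -0.33, -0.13, -0.17.

C5 is the alkene carbon that holds the acetyl group at the start and becomes the middle carbon of the allene, and the calculation finds that C5 is more negative at the transition state than at either end of the path: by 0.15 e than at the reactant end, by 0.12 e than at the product end. N4 is the imine nitrogen with the methyl group, the atom that receives the acetyl carbon; among the labelled atoms N4 has become more positive by 0.20 e on the way to the transition state, more than any other.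

Again reactant end, transition state, product end of the path: the Wiberg orders (IAO basis, at B3LYP-D3(BJ)/def2-SVP) of the bonds that change: C8-N4 0.00, 0.74, 1.14; C8-C5 0.97, 0.44, 0.02; C1-C5 1.02, 1.21, 1.76; C1-N4 1.79, 1.44, 1.03.

For C8-N4 and C8-C5, the two bonds of the migrating acetyl carbon, at the transition state the bonds that form or break have gone through about the same share of their change in bond order: 55% to 65%.

The Wiberg orders of an atom's own changing bonds, summed at the reactant end of the path, then at the transition state, then at the product end: C5 (C8-C5 and C1-C5): 1.99, 1.65, 1.78, with its lowest value at the transition state; N4 (C8-N4 and C1-N4): 1.79, 2.18, 2.17, with a value at the transition state that is neither its lowest nor its highest by as much as 0.10.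

Where a labelled atom with two or more changing bonds is more negative at the transition state than at either end of the path, the sum of these bonds' orders is lowest at the transition state, by 0.10 or more against both ends, in 95 of every 100 such atoms in the steps computed for this set as this one was, neither lowest nor highest by that much in 5, and highest in 0; C5 belongs to the 95 with the lowest sum at the transition state.

For the acetyl group's passage from carbon to nitrogen across the four-atom ring, the computed path shows a 46.9 kcal/mol barrier in electronic energy above the minimum at the reactant end of the path at ωB97M-V/def2-TZVP//B3LYP-D3(BJ)/def2-SVP in the gas phase.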